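Reading `C/[N:8]=[N+:4](\C)[N-:2]C(=O)C(F)(F)F.CC[C:1]#[C:3]C>>CC[C:1]1=[C:3](C)[N:2](C(=O)C(F)(F)F)[N:4](C)[N:8]1C` for what sits on the reacting atoms: N8 carries a methyl group, N4 in the middle of the three-nitrogen chain carries another, and N2 at the other end carries the trifluoroacetyl group. The drawing has a formal plus on N4 and a formal minus on N2. On the alkyne, C1 carries an ethyl group and C3 a methyl group, so the two alkyne carbons carry different groups.

The drawing also fixes which end goes where. N8-C1 forms and N2-C3 forms, so the methyl-bearing N8 lands beside the ethyl-bearing C1, and the trifluoroacetyl-bearing N2 lands beside the methyl-bearing C3. N8-N4 drops to a single bond. C1-C3, triple in the alkyne, is drawn double in the product. The product is a five-membered ring of C1, C3, N2, N4 and N8, with no formal charges left.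

The step drawn here, read from left to right, is a 1,3-dipolar cycloaddition of an azimine to an alkyne.

At the saddle point the reacting atoms form a ring of five atoms. The saddle point and the minima on both sides were optimised at B3LYP-D3(BJ)/def2-SVP in gas phase, and every other level below is a single point on those geometries. Open questions: how high is the barrier, how much energy does the whole step release, and how far do both numbers differ from level to level?

What follows is electronic energy at B3LYP-D3(BJ)/def2-SVP in the gas phase wherever nothing else is named, with each barrier counted from the separated molecules. The starting number for all the comparisons is a 6.6 kcal/mol barrier in electronic energy above the separated molecules at B3LYP-D3(BJ)/def2-SVP in the gas phase. For the whole step, the calculation has a reaction energy of -63.8 kcal/mol in electronic energy between the separate, relaxed molecules of the two sides at B3LYP-D3(BJ)/def2-SVP in the gas phase.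

Now a change of basis set: what comes out at B3LYP-D3(BJ)/6-31G(d)? This single point carries a 6.0 kcal/mol barrier in electronic energy above the separated molecules at B3LYP-D3(BJ)/6-31G(d)//B3LYP-D3(BJ)/def2-SVP in the gas phase. Beside that barrier stands a reaction energy of -62.7 kcal/mol in electronic energy between the separate, relaxed molecules of the two sides at B3LYP-D3(BJ)/6-31G(d)//B3LYP-D3(BJ)/def2-SVP in the gas phase. Going from B3LYP-D3(BJ)/def2-SVP to B3LYP-D3(BJ)/6-31G(d)//B3LYP-D3(BJ)/def2-SVP, in electronic energy in the gas phase, moves the barrier, counted from the separated molecules, by 0.7 kcal/mol, which counts as about the same.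

Next pair of levels: what do PBE0-D3(BJ)/def2-SVP and PBE0-D3(BJ)/def2-TZVP give? Taking them in that order, the calculation shows a 6.3 kcal/mol barrier in electronic energy above the separated molecules at PBE0-D3(BJ)/def2-SVP//B3LYP-D3(BJ)/def2-SVP in the gas phase. With it goes a reaction energy of -71.5 kcal/mol in electronic energy between the separate, relaxed molecules of the two sides at PBE0-D3(BJ)/def2-SVP//B3LYP-D3(BJ)/def2-SVP in the gas phase. Going from B3LYP-D3(BJ)/def2-SVP to PBE0-D3(BJ)/def2-SVP//B3LYP-D3(BJ)/def2-SVP, in electronic energy in the gas phase, moves the barrier, counted from the separated molecules, by 0.3 kcal/mol, which counts as about the same. The second of the pair brings an 11.9 kcal/mol barrier in electronic energy above the separated molecules at PBE0-D3(BJ)/def2-TZVP//B3LYP-D3(BJ)/def2-SVP in the gas phase. Next to it comes a reaction energy of -61.4 kcal/mol in electronic energy between the separate, relaxed molecules of the two sides at PBE0-D3(BJ)/def2-TZVP//B3LYP-D3(BJ)/def2-SVP in the gas phase. Going from B3LYP-D3(BJ)/def2-SVP to PBE0-D3(BJ)/def2-TZVP//B3LYP-D3(BJ)/def2-SVP, in electronic energy in the gas phase, raises the barrier, counted from the separated molecules, by 5.2 kcal/mol.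

Last pair: which numbers belong to ωB97X-D/6-311+G(d,p) and ωB97X-D/def2-TZVP? The former has a 13.2 kcal/mol barrier in electronic energy above the separated molecules at ωB97X-D/6-311+G(d,p)//B3LYP-D3(BJ)/def2-SVP in the gas phase. Alongside it stands a reaction energy of -62.3 kcal/mol in electronic energy between the separate, relaxed molecules of the two sides at ωB97X-D/6-311+G(d,p)//B3LYP-D3(BJ)/def2-SVP in the gas phase. Going from B3LYP-D3(BJ)/def2-SVP to ωB97X-D/6-311+G(d,p)//B3LYP-D3(BJ)/def2-SVP, in electronic energy in the gas phase, raises the barrier, counted from the separated molecules, by 6.6 kcal/mol. The latter has a 15.9 kcal/mol barrier in electronic energy above the separated molecules at ωB97X-D/def2-TZVP//B3LYP-D3(BJ)/def2-SVP in the gas phase. Paired with it is a reaction energy of -59.7 kcal/mol in electronic energy between the separate, relaxed molecules of the two sides at ωB97X-D/def2-TZVP//B3LYP-D3(BJ)/def2-SVP in the gas phase. Going from B3LYP-D3(BJ)/def2-SVP to ωB97X-D/def2-TZVP//B3LYP-D3(BJ)/def2-SVP, in electronic energy in the gas phase, raises the barrier, counted from the separated molecules, by 9.2 kcal/mol.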